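Notes to self, this one is a ring closure. Bonds to make and break in `CC[C:7](CC)=[C:6]=O.CO[C:9]#[CH:8]>>CC[C:7]1(CC)[C:6](=O)[CH:8]=[C:9]1OC`: C7-C9 and C6-C8 form, and nothing is cut outright, but C7-C6 drops to a single bond, and C8-C9, a triple bond on the left, is a double bond on the right.

As drawn, from left to right, this step is a [2+2] cycloaddition of a ketene with an alkyne to a cyclobutenone.

On the left, `CC[C:7](=[C:6]=O)CC` is the ketene. C6 is the central carbon of its cumulated chain and carries the oxygen through a double bond. C7 is the other end of that chain and carries two ethyl groups. Next to it, `[CH:8]#[C:9]OC` is the alkyne, a terminal one: C8 carries the lone hydrogen, and C9 carries a methoxy group through its oxygen. On the right, `CC[C:7]1(CC)[C:6](=O)[CH:8]=[C:9]1OC` is one molecule with a four-membered carbon ring, and it holds every atom of both reactants. The pairing of the ends is the thing to remember: ethyl-bearing C7 goes with methoxy-bearing C9, and the carbonyl carbon C6 goes with hydrogen-bearing C8. Across the ring, C6 faces C9 and C7 faces C8. C7 now has four carbon neighbours: one from each ethyl group, then C6 and C9.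

One set of geometries, optimised at B3LYP-D3(BJ)/def2-SVP, serves both levels; reaction energies are differences between the separate, relaxed molecules of the two sides; the energies are electronic, in the gas phase. From M06-2X/def2-TZVP to ωB97M-V/def2-TZVP this step's reaction energy goes from -57.2 kcal/mol to -61.7 kcal/mol: the reaction energy shifts by -4.5 kcal/mol. In this class, with 108 steps counted, the same change of level shifts the reaction energy by -3.8 kcal/mol in the median, by -4.7 kcal/mol to -2.8 kcal/mol in eight of ten; this step is among those counted and lies inside that span. For a further step of this class, its reaction energy at M06-2X/def2-TZVP less 3.8 kcal/mol stands for the one at ωB97M-V/def2-TZVP; 1.0 kcal/mol is the margin, that span's farthest reach from its median; that margin is on the change of level alone. Worked on this step, -57.2 kcal/mol less 3.8 kcal/mol makes -61.0 kcal/mol, against -61.7 kcal/mol at ωB97M-V/def2-TZVP; the two values lie 0.7 kcal/mol apart, inside the margin; if the 3.8 kcal/mol is left out, the gap comes to 4.5 kcal/mol.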